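`[CH2:6]=[NH+:7][CH2-:9].CC(C)C[CH:2]=[CH2:8]`

What is made and what is lost in the step below, and what carries over from it to a further step of its class? An isobutyl group sits on C2 of the alkene, with C8 as its methylene end, and the dipole has methylene ends at C6 and C9 on either side of N7: `[CH2:6]=[NH+:7][CH2-:9].CC(C)C[CH:2]=[CH2:8]>>CC(C)C[C@@H:2]1[CH2:9][NH:7][CH2:6][CH2:8]1`. The step drawn here, read from left to right, is a 1,3-dipolar cycloaddition of an azomethine ylide to an alkene. The dipole `[CH2:6]=[NH+:7][CH2-:9]` is a chain of C6, N7 and C9: C6 is doubly bonded to N7, N7 bears a hydrogen and the positive formal charge, and C9 bears the negative formal charge. The alkene `[CH2:8]=[CH:2]CC(C)C` has its double bond between C2 and C8. The product `CC(C)C[C@H:2]1[CH2:8][CH2:6][NH:7][CH2:9]1` is an uncharged saturated ring of five atoms, running C2, C9, N7, C6, C8 and back to C2. Two bonds form: C6-C8 joins one end of the dipole to the methylene end of the alkene, and C9-C2 joins the other end to the carbon with the isobutyl group. C6-N7 drops to a single bond, and C8-C2 drops to a single bond. C2 is a stereocentre in the product, with the isobutyl group and one hydrogen on it. Electronic energies in the gas phase are used throughout; only the level of the energy changes: the geometries are those of B3LYP-D3(BJ)/def2-SVP; each reaction energy is taken between the separate, relaxed molecules of the two sides. The reaction energy of this step is -68.9 kcal/mol at M06-2X/def2-TZVP, -72.0 kcal/mol at ωB97M-V/def2-TZVP; the shift is -3.1 kcal/mol. Within the class, over 449 counted steps, the median shift is -4.5 kcal/mol and eight of ten fall between -5.3 kcal/mol and -3.6 kcal/mol; this step, one of those counted, lies over that span. As to a further step of the class, take 4.5 kcal/mol off its reaction energy at M06-2X/def2-TZVP to estimate the one at ωB97M-V/def2-TZVP; the margin is 0.9 kcal/mol, as far as that span reaches from the median; that margin is on the change of level alone. Applied to this step, the rule turns -68.9 kcal/mol into -73.4 kcal/mol (less 4.5 kcal/mol); the calculation at ωB97M-V/def2-TZVP has -72.0 kcal/mol, a gap of 1.4 kcal/mol, outside the margin.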